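`COC[C@@:6](C1CC1)([C:8](=[O:4])[O-:9])[N+:7](=[O:1])[O-:10]`

Student: My drawing shows a carboxylate and a nitro group on one carbon. When carbon dioxide leaves, how high is the barrier, and where along the path does the transition state lie?

Tutor: Let us begin with what the drawing itself tells us, and take the atoms one at a time. The central atom is C6. It carries four groups: a methoxymethyl arm, a cyclopropyl ring, the carboxylate carbon C8 and the nitro nitrogen N7. C8 is bonded to two oxygens: O4 through a double bond, and O9 through a single bond, with the negative formal charge on O9. N7 bears a positive formal charge and is bonded to O1 through a double bond and to O10 through a single bond, with a negative formal charge on O10. Here is the step as drawn: `COC[C@@:6](C1CC1)([C:8](=[O:4])[O-:9])[N+:7](=[O:1])[O-:10]>>COC[C:6](C1CC1)=[N+:7]([O-:1])[O-:10].[C:8](=[O:4])=[O:9]`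

As drawn, from left to right, this step is a loss of carbon dioxide from a nitroacetate anion.

Now compare the two sides. C8-C6 breaks, and C8 leaves with O4 and O9 as carbon dioxide. O9-C8 rises to a double bond. On the other fragment, C6-N7 rises to a double bond and N7-O1 drops to a single bond. O1 and O10 each carry a negative formal charge on the right. The cyclopropyl ring and the methoxymethyl arm stay on C6.

Now the path itself, and the conventions for its numbers. The setting, unless another is named: electronic energy, B3LYP-D3(BJ)/ma-def2-SVP (with p functions on hydrogen), a conductor-like polarizable continuum model of water, with a barrier measured from the minimum at the reactant end of the path; the geometries were optimised in that medium too. Bond orders are Wiberg bond orders in the IAO basis.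

How long is C8-C6 at a point on the climb? Once 23% of the stretch of the path in which the bonds change lies behind, the electronic energy at B3LYP-D3(BJ)/ma-def2-SVP (with p functions on hydrogen) in a conductor-like polarizable continuum model of water has come to 5.2 kcal/mol above the minimum at the reactant end of the path; C8-C6 measures 1.77 Å (bond order 0.70).

At which point of the stretch has C8-C6 gone through half of its change? C8-C6 reaches half of its change at 49% of the stretch of the path in which the bonds change.

Where does the transition state lie? The transition state comes at 65% of that stretch.

And how does that place look when judged by the breaking bond? Early or late is judged here by the bond order: the breaking bond has come 72% of its way at the transition state (early under 40%, late over 60%), which makes it late; the place on the way, in per cent of the stretch, is a second measure.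

How high is the transition state? The climb comes to a 12.5 kcal/mol barrier above the minimum at the reactant end of the path, in electronic energy at B3LYP-D3(BJ)/ma-def2-SVP (with p functions on hydrogen) in a conductor-like polarizable continuum model of water. Beside it stands a 17.4 kcal/mol barrier above the minimum at the reactant end of the path, in electronic energy at ωB97M-V/def2-TZVP//B3LYP-D3(BJ)/ma-def2-SVP (with p functions on hydrogen) in a conductor-like polarizable continuum model of water.

Along the path the bonds change in one stage.

Now cross the transition state. The bond to look at is again C8-C6. Once 97% of the stretch of the path in which the bonds change lies behind, the electronic energy at B3LYP-D3(BJ)/ma-def2-SVP (with p functions on hydrogen) in a conductor-like polarizable continuum model of water has come to 9.8 kcal/mol above the minimum at the reactant end of the path; C8-C6 measures 2.62 Å (bond order 0.05).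

At 97% of that stretch the path is not yet at its end: the energy there lies 4.7 kcal/mol above the minimum at the product end of the path. The calculation gives a reaction energy of 5.1 kcal/mol between the minima at the two ends of the path, in electronic energy at B3LYP-D3(BJ)/ma-def2-SVP (with p functions on hydrogen) in a conductor-like polarizable continuum model of water.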